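`C[N@@+:9](c1ccccc1)([CH2:3][C:8]#[CH:2])[O-:5]>>C[N:9](c1ccccc1)[O:5][CH:2]=[C:8]=[CH2:3]`

`C[N@+:9](c1cccc([N+](=O)[O-])c1)([CH2:3][C:8]#[CH:2])[O-:5]>>C[N:9](c1cccc([N+](=O)[O-])c1)[O:5][CH:2]=[C:8]=[CH2:3]`

Taken from left to right as drawn, each of the two reactions is a [2,3] shift of propargylamine N-oxides to O-allenyl hydroxylamines.

The single change between the two structures is one nitro group: the phenyl member has an unsubstituted benzene ring on N9, and the 3-nitrophenyl member carries a nitro group on that ring. On the left-hand side of each reaction stands a tetrasubstituted nitrogen, N9, with a formal positive charge. It bears O5, which has a formal negative charge, along with a methyl group, the aromatic ring and a three-carbon chain attached through C3. In that chain, C3 is a methylene carbon bonded to C8, and C8 is joined by a triple bond to the terminal carbon C2.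

On the right-hand side of each reaction, N9 and O5 have lost their formal charges. O5 now links N9 to C2, and the chain has become an allene, with C2, C8 and C3 in a row and C3 as its methylene end. The same changes take place in both members. The C2-O5 bond is new, and the C3-N9 bond is gone. C2-C8 drops from a triple to a double bond, and C8-C3 rises to a double bond.

The aromatic ring is bonded to N9 on both sides. The nitro group stands on that ring, two ring positions from the carbon bonded to N9. On each side it sits further off, neither on an atom whose bonds change nor next to one.

Which member has the lower, that is the more negative, reaction energy is said only for differences above 1.0 kcal/mol; neither kind of energy has structures of its own: structures and harmonic frequencies are those of B3LYP-D3(BJ)/def2-SVP; either member's reaction energy is a difference between the reactant and the product, each at its lowest located minimum: right-hand side less left-hand side; what is compared throughout is the reaction energy at B3LYP-D3(BJ)/def2-SVP in the gas phase; in the zero-point-corrected energy each molecule's electronic energy is raised by the zero-point energy of its harmonic vibrations.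

For the reaction energy in electronic energy the calculation returns -25.5 kcal/mol for the phenyl member and -26.6 kcal/mol for the 3-nitrophenyl member: a difference of 1.1 kcal/mol, and the 3-nitrophenyl member lies lower.

In the zero-point-corrected energy, -26.1 kcal/mol is computed as the reaction energy of the phenyl member, -27.1 kcal/mol as that of the 3-nitrophenyl member; neither is named as the lower, since 1.0 kcal/mol is too close to call.

On paper, the 3-nitrophenyl member's reaction forwards and the phenyl member's backwards add up to an exchange, whose energy is the 3-nitrophenyl member's reaction energy less the phenyl member's.

On going from electronic energy to the zero-point-corrected energy the reaction energy of the phenyl member shifts by -0.6 kcal/mol, the one of the 3-nitrophenyl member by -0.5 kcal/mol; the difference reads -1.1 kcal/mol in electronic energy and -1.0 kcal/mol in the zero-point-corrected energy and so changes by 0.1 kcal/mol.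

The count for this class covers 46 pairs built from 36 reactions: this change of the kind of energy shifts a reaction energy by 0.7 kcal/mol and the difference within a pair by 0.1 kcal/mol, median sizes; in eight pairs out of ten the difference changes by at most 0.1 kcal/mol; of 25 pairs with a lower member in electronic energy, that member is still the lower in the zero-point-corrected energy in 23, the other one in none, and the call is too close in 2; the pairs counted for the class include this pair.

If a further pair from the class is to be judged, the difference in the zero-point-corrected energy can be put equal to the one in electronic energy, a rule that is off by 0.1 kcal/mol or less eight times out of ten; the lower member stays the lower in 23 of 25 pairs that can be ranked; one reaction energy alone shifts by 0.7 kcal/mol in the median, at least double the 0.1 kcal/mol of a difference; agreement between the two settings is counted; the accuracy of the harmonic treatment is a separate matter.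

In this pair the difference changes by 0.1 kcal/mol, within the rule's 0.1 kcal/mol; in electronic energy the lower reaction energy belongs to the 3-nitrophenyl member; in the zero-point-corrected energy the call is too close.

How often such an estimate holds was counted on some computed cases of the class; for further cases it may hold less often.

The electronic reaction energies are better taken from ωB97M-V/def2-TZVP, which on the same geometries gives -18.3 kcal/mol for the phenyl member and -19.0 kcal/mol for the 3-nitrophenyl member.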